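Take a pencil, and start with what sits on the reacting atoms. Here is the methoxymethyl member, drawn as a reaction with its labels: `COC[C:3]#[N+:9][CH-:8][CH:4]=[C:7](C)[CH3:6]>>COC/[CH:3]=[N:9]/[CH:8]=[CH:4]\[C:7](C)=[CH2:6]`. On the left, C3 carries the methoxymethyl group and stands in a triple bond to N9, which bears a formal plus charge. N9 is joined to C8, which bears a formal minus charge. C8 is joined to C4, C4 stands in a double bond to C7, and C7 carries two methyl groups. One of those methyl groups is built on C6, and H6 is one of its hydrogens.

What happens, as drawn? H6 leaves C6 and arrives on C3. H6-C6 breaks and H6-C3 forms. Read the right-hand side and you see the rest of the change: C6-C7 rises to a double bond, C4-C8 rises to a double bond, and C7-C4 drops to a single bond. C3 now carries the former H6 and stands in a double bond to N9. The chain from C3 through N9, C8, C4 and C7 to C6 is open on both sides of the arrow.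

All twelve members share this skeleton. What differs is the group on C3, and that group is bonded directly to the carbon that takes up H6. It stands at the opposite end of the chain from C6, the carbon that gives H6 away.

So sort the twelve by what is bonded to C3. Six carry a ring, joined through a ring carbon. The phenyl member has the plain ring. The 2-fluorophenyl member has one fluorine beside the point of attachment, and the pentafluorophenyl member has fluorine on all five open ring positions. The 3-nitrophenyl member has a nitro group two ring bonds away from that point. The 4-pyridyl member has a ring nitrogen straight across from it. The 2-furyl member has a five-membered ring, with its oxygen beside the point of attachment.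

The other six carry no ring. Two of them put a methylene on C3: that methylene bears a methoxy group in the methoxymethyl member and an ester group in the (methoxycarbonyl)methyl member. In the isopropyl member the carbon on C3 bears two methyl groups, and in the tert-butyl member it bears three. In the trifluoromethyl member it bears three fluorines, and in the cyano member it stands in a triple bond to a nitrogen.

That leaves three open questions for you. How high is the barrier in each member? Where does H6 stand at the transition state? And which other quantity goes along with the barrier?

Before any number, the ground rules: here the level is ωB97M-V/def2-TZVP//B3LYP-D3(BJ)/def2-SVP in the gas phase, energies are told in electronic energy and a barrier is measured from the reactant at its lowest located minimum, save where something else is named. Begin with the member on the board and set a ring beside it: the barrier in electronic energy above the reactant at its lowest located minimum at ωB97M-V/def2-TZVP//B3LYP-D3(BJ)/def2-SVP in the gas phase for the methoxymethyl member, 16.1 kcal/mol, and that for the 4-pyridyl member, 15.2 kcal/mol, are about the same. Now a nitro-bearing ring meets the cyano group: the barrier in electronic energy above the reactant at its lowest located minimum at ωB97M-V/def2-TZVP//B3LYP-D3(BJ)/def2-SVP in the gas phase for the 3-nitrophenyl member, 15.6 kcal/mol, and that for the cyano member, 16.2 kcal/mol, are about the same. Put a fluorine-bearing ring next to a branched group: the barrier in electronic energy above the reactant at its lowest located minimum at ωB97M-V/def2-TZVP//B3LYP-D3(BJ)/def2-SVP in the gas phase for the isopropyl member, 15.5 kcal/mol, and that for the 2-fluorophenyl member, 15.3 kcal/mol, are about the same. Do the same with the other branched group and the plain ring: the barrier in electronic energy above the reactant at its lowest located minimum at ωB97M-V/def2-TZVP//B3LYP-D3(BJ)/def2-SVP in the gas phase for the tert-butyl member, 15.3 kcal/mol, and that for the phenyl member, 15.3 kcal/mol, are about the same. The ester group and the five-membered ring make the next pair: the barrier in electronic energy above the reactant at its lowest located minimum at ωB97M-V/def2-TZVP//B3LYP-D3(BJ)/def2-SVP in the gas phase for the (methoxycarbonyl)methyl member, 16.4 kcal/mol, and that for the 2-furyl member, 16.5 kcal/mol, are about the same. Two members are still open. In the calculation, the ring with five fluorines comes with a barrier for the pentafluorophenyl member of 15.9 kcal/mol in electronic energy above the reactant at its lowest located minimum at ωB97M-V/def2-TZVP//B3LYP-D3(BJ)/def2-SVP in the gas phase. For the last one, the highest barrier in electronic energy above the reactant at its lowest located minimum at ωB97M-V/def2-TZVP//B3LYP-D3(BJ)/def2-SVP in the gas phase in the series is 18.0 kcal/mol, for the trifluoromethyl member. All of this lies inside a range of 2.8 kcal/mol between the lowest and the highest value of the barrier in electronic energy above the reactant at its lowest located minimum at ωB97M-V/def2-TZVP//B3LYP-D3(BJ)/def2-SVP in the gas phase in the series.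

Now step to the transition state. The bond orders are of Wiberg's kind, in the IAO basis, at B3LYP-D3(BJ)/def2-SVP. Where does H6 stand between C6 and C3? Take the member with the ester group, where the calculation has H6-C3 at 1.39 Å and H6-C6 at 1.31 Å at the transition state of the (methoxycarbonyl)methyl member. The two forming and breaking bonds have made 45% of their change in bond order on average. Then take the ring with the nitrogen straight across, where the optimised structure has H6-C3 at 1.44 Å and H6-C6 at 1.29 Å at the transition state of the 4-pyridyl member. The two forming and breaking bonds have made 42% of their change in bond order on average. How do the two bonds to H6 compare in their change? At the transition state of the (methoxycarbonyl)methyl member, H6-C6 and H6-C3 are about equally far along, and at the transition state of the 4-pyridyl member, H6-C6 and H6-C3 are about equally far along. For the evenness of the change, the calculation has a synchronicity of 1.00 at the transition state of the (methoxycarbonyl)methyl member, beside a synchronicity of 0.99 at the transition state of the 4-pyridyl member. The transition state is central in all twelve members.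

Now the reaction energies, group by group. Start with the methylene on C3 and its methoxy group, for which the calculation has a reaction energy of -24.4 kcal/mol in electronic energy between the reactant and the product, each at its lowest located minimum at ωB97M-V/def2-TZVP//B3LYP-D3(BJ)/def2-SVP in the gas phase for the methoxymethyl member. With the ester group on that methylene, you get a reaction energy of -25.7 kcal/mol in electronic energy between the reactant and the product, each at its lowest located minimum at ωB97M-V/def2-TZVP//B3LYP-D3(BJ)/def2-SVP in the gas phase for the (methoxycarbonyl)methyl member. Three fluorines on the carbon attached to C3 come with a reaction energy of -24.8 kcal/mol in electronic energy between the reactant and the product, each at its lowest located minimum at ωB97M-V/def2-TZVP//B3LYP-D3(BJ)/def2-SVP in the gas phase for the trifluoromethyl member. The tert-butyl group on C3 comes with a reaction energy of -26.8 kcal/mol in electronic energy between the reactant and the product, each at its lowest located minimum at ωB97M-V/def2-TZVP//B3LYP-D3(BJ)/def2-SVP in the gas phase for the tert-butyl member. Among the rings, the plain one has a reaction energy of -27.6 kcal/mol in electronic energy between the reactant and the product, each at its lowest located minimum at ωB97M-V/def2-TZVP//B3LYP-D3(BJ)/def2-SVP in the gas phase for the phenyl member. The ring with its nitrogen straight across has a reaction energy of -27.9 kcal/mol in electronic energy between the reactant and the product, each at its lowest located minimum at ωB97M-V/def2-TZVP//B3LYP-D3(BJ)/def2-SVP in the gas phase for the 4-pyridyl member. Does the reaction energy go along with the barrier here? Among the twelve members, in every pair that differs in both, the lower barrier in electronic energy above the reactant at its lowest located minimum at ωB97M-V/def2-TZVP//B3LYP-D3(BJ)/def2-SVP in the gas phase goes with the lower reaction energy between the reactant and the product, each at its lowest located minimum; in five further pairs the barrier differs though the reaction energy does not.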